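In the azide `C=C[N:5]=[N+:6]=[N-:2]` a vinyl group sits on N5, the nitrogen at one end of the chain of three, and N2 at the other end carries no group. N6 stands between them. The chain is drawn with a formal plus charge on N6 and a formal minus charge on N2. In the alkene `CC(C)(C)O[C:8](C)=[CH2:1]` the two ends of the double bond differ just as plainly: C8 bears a methyl group and a tert-butoxy group, joined through its oxygen, and C1 is a bare methylene end.

Which atoms can join? Each end of the azide can meet each end of the alkene, and two pairings close a ring. On the path named substituted carbon at substituted nitrogen, N5-C8 and N2-C1 form, and the result is `C=C[N:5]1[N:6]=[N:2][CH2:1][C@:8]1(C)OC(C)(C)C`. On the path named substituted carbon at terminal nitrogen, N5-C1 and N2-C8 form, and the result is `C=C[N:5]1[CH2:1][C@@:8](C)(OC(C)(C)C)[N:2]=[N:6]1`. Either product is a ring of five atoms that holds all three nitrogens and both alkene carbons. In either product N5-N6 drops to a single bond, and C8-C1 drops to a single bond too. C8 carries its two groups into the ring, next to N5 in one product and next to N2 in the other.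

Which pairing should have the smaller barrier? From the structures the forecaster reasoned that the oxygen on C8 would push electron density onto C1. To the forecaster, N2 would be the electrophilic end of the azide. The forecaster expected that C1 and N2 would bond first, with C8 then pairing with N5. The forecaster argued that the other pairing would be mismatched in polarization. The forecaster reasoned that the groups on C8 would shrink the margin by meeting the vinyl group on N5, but it judged that the polarization would stay decisive. The forecaster expected that the substituted carbon at substituted nitrogen path would have the lower barrier. The forecaster also guessed a figure for the gap between the two.

Energies are given in electronic energy at ωB97M-V/def2-TZVP//B3LYP-D3(BJ)/def2-SVP in the gas phase and a barrier is counted from the separated molecules, unless something else is named. On the pair of barriers, the blind forecast that the substituted carbon at substituted nitrogen path would have the lower barrier holds: the barrier in electronic energy above the separated molecules at ωB97M-V/def2-TZVP//B3LYP-D3(BJ)/def2-SVP in the gas phase on the substituted carbon at terminal nitrogen path, 25.8 kcal/mol, is higher than that on the substituted carbon at substituted nitrogen path, 19.5 kcal/mol. The blind forecast of 3.0 kcal/mol for the gap by which the substituted carbon at substituted nitrogen path would lie below the other, both barriers taken in electronic energy above the separated molecules at ωB97M-V/def2-TZVP//B3LYP-D3(BJ)/def2-SVP in the gas phase, came out 3.3 kcal/mol too small.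

How wide is the gap between the two paths, then? The barrier in electronic energy above the separated molecules at ωB97M-V/def2-TZVP//B3LYP-D3(BJ)/def2-SVP in the gas phase of the substituted carbon at terminal nitrogen path lies 6.3 kcal/mol above that of the substituted carbon at substituted nitrogen path. In the calculation, the substituted carbon at substituted nitrogen path is favoured over the substituted carbon at terminal nitrogen path, of the paths computed.

The next question concerns the two saddle points, where the reacting atoms form a ring of five atoms. By bond order is meant the Wiberg bond order in the IAO basis, at B3LYP-D3(BJ)/def2-SVP. How far have the forming bonds come? N5-C8 has made 23% of its change in bond order at the transition state of the substituted carbon at substituted nitrogen path, and N2-C1 has made 43% of its change in bond order. At the transition state of the substituted carbon at substituted nitrogen path, N5-C8 is less advanced than N2-C1. Turning to the other path, N5-C1 has made 37% of its change in bond order at the transition state of the substituted carbon at terminal nitrogen path, and N2-C8 has made 36% of its change in bond order.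

Do the two transition states differ in overall progress? The mean share of their change in bond order that the two forming bonds have made at the transition state of the substituted carbon at substituted nitrogen path, 33%, and that at the transition state of the substituted carbon at terminal nitrogen path, 36%, are about the same. Where do they stand along the path? The transition state is early in both paths. What of the balance between the two forming bonds? The synchronicity at the transition state of the substituted carbon at terminal nitrogen path, 0.99, is larger than that at the transition state of the substituted carbon at substituted nitrogen path, 0.70.

Beyond the saddle points lie the products, two rings built from the same atoms in a different sequence. The reaction energy in electronic energy between the separate, relaxed molecules of the two sides at ωB97M-V/def2-TZVP//B3LYP-D3(BJ)/def2-SVP in the gas phase on the substituted carbon at terminal nitrogen path, -31.3 kcal/mol, is lower than that on the substituted carbon at substituted nitrogen path, -29.8 kcal/mol.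

One question remains: how do the two barriers come out with the method used for the geometries? The barrier in electronic energy above the separated molecules at B3LYP-D3(BJ)/def2-SVP in the gas phase on the substituted carbon at terminal nitrogen path, 18.5 kcal/mol, is higher than that on the substituted carbon at substituted nitrogen path, 12.0 kcal/mol.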